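How far can the median barrier of a class stand in for the barrier of one of its members? The question is taken up for one case, beginning with what the drawings say.

The reactant `CC#C[C@H]1CN1` is a three-membered ring of one nitrogen and two carbons; one ring carbon bears a propynyl group, the other is a methylene carbon. In the labelled form `CC#C[C@@H]1[NH:1][CH2:8]1`, that methylene carbon is C8, the ring nitrogen next to it is N1, and H8 is one of the hydrogens on C8. The product `CC#C[C@@H]1[NH2+:1][CH-:8]1` keeps the ring and the side chain. What differs is the place of H8: C8-H8 breaks and N1-H8 forms. The drawn product then carries a positive formal charge on N1 and a negative one on C8, on neighbouring ring atoms. N1, C8 and H8 are the reacting atoms, and at the transition state they form a ring of three atoms. How high is the barrier of such a shift, and what can be said of it before the case itself is treated?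

What makes these reactions one class: N1-H8 forms, and C8-H8 breaks; one reactant molecule; the data set of Grambow, Pattanaik and Green, computed anew at B3LYP-D3(BJ)/def2-SVP. Nothing else is shared by rule. The numbers of the class are counted over 52 of the reactions of this class from the data set of Grambow, Pattanaik and Green that we have computed anew, drawn by lot, each with a path of our own that joins its two ends.

Before energies are quoted, their convention is needed: the level is ωB97M-V/def2-TZVP//B3LYP-D3(BJ)/def2-SVP in the gas phase and the energies are given in electronic energy, unless something else is named; a barrier is counted from the minimum at the reactant end of the path. How close does the card come when it is tested on its own members? The test yields a mean absolute error of 7.1 kcal/mol for the card's own estimate of the barrier in electronic energy (the median of the other members), each member left out in turn.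

The anchor of the card is a median barrier of the class of 75.6 kcal/mol in electronic energy above the minimum at the reactant end of the path. Toward the bottom of the distribution stands a 10th-percentile barrier of the class of 66.1 kcal/mol.

What does this give for the present reaction? Here the class card's estimate of 75.5 kcal/mol for the barrier in electronic energy above the minimum at the reactant end of the path at ωB97M-V/def2-TZVP//B3LYP-D3(BJ)/def2-SVP in the gas phase, made without this reaction, came out 0.8 kcal/mol too low. That figure is a statistic over other reactions, and it is to be kept apart from a treatment of this molecule.

For the molecule itself, the computed path has a barrier of 76.3 kcal/mol in electronic energy above the minimum at the reactant end of the path at ωB97M-V/def2-TZVP//B3LYP-D3(BJ)/def2-SVP in the gas phase. The product end of the path brings a reaction energy of 52.8 kcal/mol in electronic energy between the minima at the two ends of the path at ωB97M-V/def2-TZVP//B3LYP-D3(BJ)/def2-SVP in the gas phase. As for the place of the saddle point on the path, this is a late transition state.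

The same procedure can be asked of geometry. How long are the two changing bonds at the saddle points that the card collects? For the forming bond, the spread is marked by a 10th-percentile N1-H8 length of 1.14 Å at the transition states of the class and a 90th-percentile N1-H8 length of 1.27 Å. For the breaking bond, the card holds a median C8-H8 length of 1.39 Å and a 90th-percentile C8-H8 length of 1.60 Å. Turned upon this reaction, the class card's estimate of 1.19 Å for N1-H8 at the transition state, made without this reaction, came out 0.01 Å too long. For the other bond, the class card's estimate of 1.39 Å for C8-H8 at the transition state, made without this reaction, came out exactly right. The optimised saddle point of this reaction has 1.18 Å for N1-H8 and 1.39 Å for C8-H8 at the transition state.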